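What the forecaster could see: the drawn structures, the bonds that change, the level and the medium. What it could not see was any number from the calculation. The step as drawn is `O=C(c1cccc[c:3]1[N+:6]#[C-:5])C(F)(F)F>>O=C(c1cccc[c:3]1[C:5]#[N:6])C(F)(F)F`. As drawn, from left to right, this step is a rearrangement of an isocyanide to a nitrile.

Reading the drawing: C3 is a ring carbon of a benzene ring. It carries N6 on the left side, and N6 is triply bonded to the terminal carbon C5, with a formal plus on N6 and a formal minus on C5. The neighbouring ring carbon bears the trifluoroacetyl group, which is the same on both sides. On the right side C3 is bonded to C5, and C5 is triply bonded to the terminal N6. So C3-N6 breaks and C3-C5 forms, while N6 and C5 stay joined throughout.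

The forecaster pictured one concerted event in which C3 would bridge C5 and N6 at once. It reasoned that the cost of the bridged arrangement and the partial loss of the aryl-nitrogen bond would set the barrier. The forecaster thought the pi system of the ring could smooth the passage by donating into the bridging site. It expected the trifluoroacetyl group to oppose the passage slightly as a withdrawing group. The forecaster judged the net effect of that group to be small and slightly unfavourable.

For the geometry, the forecaster expected both partial bonds to be long and nearly equal. The breaking bond should be stretched well past a normal single bond. The forecaster reasoned that the forming bond should be the slightly longer one, since carbon-carbon contacts run a bit longer than carbon-nitrogen ones. With both bonds at comparable partial order, it expected a structure midway between the two ends.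

Now the calculation. What follows is free energy (harmonic, 1 atm) at ωB97M-V/def2-TZVP on geometries from B3LYP-D3(BJ)/def2-SVP in the gas phase wherever nothing else is named, with each barrier counted from the minimum at the reactant end of the path. For the height of the pass, the calculation gives a barrier in free energy (harmonic, 1 atm) above the minimum at the reactant end of the path at ωB97M-V/def2-TZVP//B3LYP-D3(BJ)/def2-SVP in the gas phase that comes to 36.0 kcal/mol. The blind forecast of 33.0 kcal/mol for the barrier in free energy (harmonic, 1 atm) above the minimum at the reactant end of the path at ωB97M-V/def2-TZVP//B3LYP-D3(BJ)/def2-SVP in the gas phase was 3.0 kcal/mol too low. Across the whole step the energy balance is a -19.8 kcal/mol reaction energy in free energy (harmonic, 1 atm) between the minima at the two ends of the path at ωB97M-V/def2-TZVP//B3LYP-D3(BJ)/def2-SVP in the gas phase.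

Geometry next, with the bond that goes. C3-N6 runs from a C3-N6 distance of 1.38 Å at the reactant end of the path to a C3-N6 distance of 1.73 Å at the transition state. The forecast of 1.80 Å for C3-N6 was 0.07 Å too long, which counts as a hit. Turning to the new bond, the optimised structures have a C3-C5 distance of 1.44 Å at the product end of the path and a C3-C5 distance of 1.65 Å at the transition state. The forecast of 1.85 Å for C3-C5 was 0.20 Å too long. The guess that the forming bond would be the slightly longer one did not hold: at the transition state C3-C5 is shorter than C3-N6.

Then the electrons. Bond orders are Wiberg bond orders in the IAO basis and charges are IAO charges, at B3LYP-D3(BJ)/def2-SVP. On N6 the calculation has N6 with a charge of -0.10 e at the reactant end of the path and N6 with a charge of -0.19 e at the transition state. The migrating ring carbon shows C3 with a charge of 0.12 e at the reactant end of the path and C3 with a charge of 0.12 e at the transition state.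

How far have the bonds come? The saddle point carries a C3-C5 bond order of 0.65 and a C3-N6 bond order of 0.50. C3-C5 stands at 59% of its change in bond order, and C3-N6 stands at 54% of its change in bond order. The two forming and breaking bonds have made 57% of their change in bond order on average. The blind forecast that the transition state would be central holds: the transition state is central.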